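Which bonds change in `C[C@@H:1]1[O:3][CH:2]=[C:9]1c1cccnc1>>C/[CH:1]=[C:9](\c1cccnc1)[CH:2]=[O:3]`? O3-C1 breaks. O3-C2 rises to a double bond and C9-C1 rises to a double bond, while C2-C9 drops to a single bond. The drawn structures demand no link between atoms that were apart: one cut and three changes of order are the whole list. As drawn, from left to right, this step is a four-electron ring opening of a 2H-oxete.

What sits on the reacting atoms? C1 carries the methyl group and a hydrogen, C2 carries a hydrogen, and C9 carries the pyridine ring. The drawn reactant holds a four-membered ring with one oxygen in it.

What has to be known, then? How far has O3-C1 opened at the top of the path? Do the three changes of order keep pace with that opening? Does charge separate across the breaking bond? And what does the step cost, and where does it end?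

Terms come first: by bond order is meant the Wiberg bond order in the IAO basis, by charge the IAO charge, at B3LYP-D3(BJ)/def2-SVP. The calculation starts from an O3-C1 distance of 1.48 Å at the reactant end of the path and arrives at an O3-C1 distance of 1.99 Å at the transition state. Is that structure a genuine saddle point? The optimised geometry has a single imaginary frequency of 591i cm-1. Does anything sit between the reactant and this point? The path runs in one stage.

Distance alone leaves the electronic change open, so the bond orders are needed. The saddle point has O3-C1 with a bond order of 0.51 at the transition state, and O3-C1 has covered 47% of the way to its product bond order. The other three bonds show O3-C2 with a bond order of 1.41, C9-C1 with a bond order of 1.19 and C2-C9 with a bond order of 1.42. Where between reactant and product does this structure lie? The saddle point is central.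

The charge question needs both atoms of the breaking bond at both places. The path begins with O3 with a charge of -0.36 e at the reactant end of the path and C1 with a charge of 0.12 e. The saddle point has O3 with a charge of -0.41 e at the transition state and C1 with a charge of 0.10 e.

Now the cost. Barriers are counted from the reactant at its lowest located minimum; unless something else is named they are given in electronic energy, in the gas phase, at ωB97M-V/def2-TZVP//B3LYP-D3(BJ)/def2-SVP. How high is the climb, and how far apart do the methods lie? With the saddle point and the minima on both sides kept as optimised at B3LYP-D3(BJ)/def2-SVP, the barrier in electronic energy above the reactant at its lowest located minimum in the gas phase comes to 23.5 kcal/mol at B3LYP-D3(BJ)/def2-SVP, 21.8 kcal/mol at B3LYP-D3(BJ)/def2-TZVP, 28.8 kcal/mol at M06-2X/6-311+G(d,p), 29.0 kcal/mol at M06-2X/def2-TZVP and 26.5 kcal/mol at ωB97M-V/def2-TZVP.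

Does a surrounding medium alter that height? Going from the gas phase to a conductor-like polarizable continuum model of acetonitrile at B3LYP-D3(BJ)/def2-SVP, in electronic energy, lowers the barrier, counted from the reactant at its lowest located minimum, by 1.6 kcal/mol. For the other medium, going from the gas phase to a conductor-like polarizable continuum model of toluene at B3LYP-D3(BJ)/def2-SVP, in electronic energy, moves the barrier, counted from the reactant at its lowest located minimum, by 0.8 kcal/mol, which counts as about the same.

Where does the step end? The two sides differ by a reaction energy in electronic energy between the separate, relaxed molecules of the two sides at ωB97M-V/def2-TZVP//B3LYP-D3(BJ)/def2-SVP in the gas phase that comes to -22.7 kcal/mol.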